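Three bonds occupy us in `CC(C)(C1OCCO1)[C:9]#[CH:5].C[S:1][OH:4]>>CC(C)(C1OCCO1)[C:9](=[CH2:5])[S@:1](C)=[O:4]`: C5-H4 and C9-S1 form, and O4-H4 breaks. As drawn, from left to right, this step is a syn addition of a sulfenic acid to an alkyne over five centres, giving the vinyl sulfoxide. Partner A is `[CH:5]#[C:9]C(C)(C)C1OCCO1`, which bears C5 and C9, and partner B is `C[S:1][OH:4]`, which bears S1, O4 and H4.

Let us look at the neighbours. C5 carries one hydrogen at the end of the triple bond. C9 carries a carbon with two methyl groups and a ring substituent. The ring of partner A has five members, two of them oxygen atoms. On partner B, S1 carries a methyl group and O4, and O4 carries H4. H4 has to pass from O4 to C5, and S1 has to attach to C9. In the product, C5 and C9 are joined by a double bond, and so are S1 and O4.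

So we have questions for the board. Does an intermediate lie on the way? How far has each bond come at the saddle point? Which partner gives electrons? How high is the climb, and where does the step end?

We start with the path: the path runs in one stage. At the saddle point the optimised structure has 1.46 Å for C5-H4 and 2.42 Å for C9-S1 and 1.14 Å for O4-H4 at the transition state. O4-H4 starts from O4-H4 measuring 0.98 Å at the reactant end of the path. The other end of the path has C5-H4 measuring 1.10 Å at the product end of the path and C9-S1 measuring 1.85 Å.

To say how far each bond has come, note that the bond orders are of Wiberg's kind, in the IAO basis and the charges are IAO charges, at B3LYP-D3(BJ)/def2-SVP. The bond order of C5-H4 at the transition state, 0.35, and that of C9-S1, 0.36, are about the same. The link between C5 and C9 stands at a bond order of 2.37 for C5-C9 at the transition state. At the transition state, C5-H4 and O4-H4 are about equally far along. The three forming and breaking bonds have made 38% of their change in bond order on average at the transition state, and this is an early transition state.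

What moves as the structure crosses the saddle? The calculation finds a single imaginary frequency of 731i cm-1. Of the stretching of the three forming and breaking bonds in the imaginary mode, C5-H4 makes up 56%, and of the stretching of the three forming and breaking bonds in the imaginary mode, O4-H4 makes up 42%.

Now, which partner gives electrons? The gap from the HOMO of partner A to the LUMO of partner B at B3LYP-D3(BJ)/def2-SVP, 6.8 eV, is smaller than the gap from the HOMO of partner B to the LUMO of partner A at B3LYP-D3(BJ)/def2-SVP, 7.3 eV. On S1 we find a charge of 0.32 e on S1 at the reactant end of the path and a charge of 0.60 e on S1 at the transition state. On C5 we find a charge of -0.23 e on C5 at the reactant end of the path and a charge of -0.36 e on C5 at the transition state.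

For the energies, unless something else is named, barriers are counted from the separated molecules and given in electronic energy, in the gas phase, at M06-2X/def2-TZVP//B3LYP-D3(BJ)/def2-SVP. The calculation gives a barrier of 13.1 kcal/mol above the separated molecules, in electronic energy at M06-2X/def2-TZVP//B3LYP-D3(BJ)/def2-SVP in the gas phase. What does it cost to bend each partner into shape? The electronic distortion energy of partner A at B3LYP-D3(BJ)/def2-SVP in the gas phase, 21.4 kcal/mol, is larger than that of partner B, 16.3 kcal/mol. Against that stands an electronic interaction energy of -32.4 kcal/mol between the two distorted partners at the transition state at B3LYP-D3(BJ)/def2-SVP in the gas phase.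

Where does the step end? It ends with a -26.7 kcal/mol reaction energy between the separate, relaxed molecules of the two sides, in electronic energy at M06-2X/def2-TZVP//B3LYP-D3(BJ)/def2-SVP in the gas phase.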